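The question is what number counts as the barrier of the step below, and how that number moves with the kind of energy and with the starting point of the count. In `C=C[N:6]=[N+:7]=[N-:5].C[C:8](C)=[CH:3]C1CC1>>C=C[N:6]1[N:7]=[N:5][C:8](C)(C)[C@H:3]1C1CC1`, the vinyl group sits on N6, N7 carries the formal positive charge and N5 the formal negative charge. Two methyl groups sit on C8, while C3 bears a cyclopropyl ring and one hydrogen. Two bonds form, N6-C3 and N5-C8. C3-C8 drops to a single bond, and N6-N7 drops to a single bond. The product carries a ring of five atoms.

The step drawn here, read from left to right, is a 1,3-dipolar cycloaddition of an azide to an alkene.

How high does the saddle point lie? Which kind of energy does that height belong to, and from which starting point is it counted?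

The level is ωB97M-V/def2-TZVP//B3LYP-D3(BJ)/def2-SVP in the gas phase, the energies are given in electronic energy and a barrier is counted from the separated molecules, unless something else is named. For the step as drawn the calculation finds a 20.8 kcal/mol barrier above the separated molecules, in electronic energy at ωB97M-V/def2-TZVP//B3LYP-D3(BJ)/def2-SVP in the gas phase. This is the bare value, the first rung on a ladder of energies.

Zero-point energy is the energy of vibration that a molecule retains even in its lowest vibrational state. With this term the climb comes out as a 21.7 kcal/mol barrier above the separated molecules, in electronic energy with zero-point energy at ωB97M-V/def2-TZVP//B3LYP-D3(BJ)/def2-SVP in the gas phase. Next comes a 21.2 kcal/mol barrier above the separated molecules, in enthalpy at ωB97M-V/def2-TZVP//B3LYP-D3(BJ)/def2-SVP in the gas phase. Free energy, the following rung, brings a 34.4 kcal/mol barrier above the separated molecules, in free energy (harmonic, 1 atm) at ωB97M-V/def2-TZVP//B3LYP-D3(BJ)/def2-SVP in the gas phase. How does the treatment of low modes enter? It brings a 35.1 kcal/mol barrier above the separated molecules, in free energy (low modes after Grimme, 1 atm) at ωB97M-V/def2-TZVP//B3LYP-D3(BJ)/def2-SVP in the gas phase. And the standard state? A change of standard state leads to a 32.5 kcal/mol barrier above the separated molecules, in free energy (harmonic, 1 M) at ωB97M-V/def2-TZVP//B3LYP-D3(BJ)/def2-SVP in the gas phase and a 33.2 kcal/mol barrier above the separated molecules, in free energy (low modes after Grimme, 1 M) at ωB97M-V/def2-TZVP//B3LYP-D3(BJ)/def2-SVP in the gas phase.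

Each of these climbs starts at the separated molecules. What does the count look like from the other starting point? That point is the minimum at the reactant end of the path, the complex that the two partners form. From this minimum the computed climb is a 25.4 kcal/mol barrier above the complex of the two partners, in electronic energy at ωB97M-V/def2-TZVP//B3LYP-D3(BJ)/def2-SVP in the gas phase. Its free-energy counterpart is a 28.2 kcal/mol barrier above the complex of the two partners, in free energy (harmonic, 1 atm) at ωB97M-V/def2-TZVP//B3LYP-D3(BJ)/def2-SVP in the gas phase.

How far apart do the two zeros lie in the geometry calculation? Counted from the complex of the two partners the barrier in electronic energy at B3LYP-D3(BJ)/def2-SVP in the gas phase is 6.0 kcal/mol higher than counted from the separated molecules. One caution: in a basis of this size each partner borrows the other's basis functions once the two are close, which lowers the complex and the transition state by a few kcal/mol against the separated molecules (basis-set superposition).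

Where does the step lead? The path has a reaction energy that comes to -27.7 kcal/mol between the minima at the two ends of the path, in electronic energy at ωB97M-V/def2-TZVP//B3LYP-D3(BJ)/def2-SVP in the gas phase. The step shows a reaction energy that comes to -22.4 kcal/mol between the minima at the two ends of the path, in electronic energy at B3LYP-D3(BJ)/def2-SVP in the gas phase.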